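The fluoro member: `O=[C:9]=[CH:3]F.C[Si](C)(C)OC[CH:6]=[O:1]>>C[Si](C)(C)OC[C@H:6]1[C@H:3](F)[C:9](=O)[O:1]1`. The bromo member: `O=[C:9]=[CH:3]Br.C[Si](C)(C)OC[CH:6]=[O:1]>>C[Si](C)(C)OC[C@H:6]1[C@H:3](Br)[C:9](=O)[O:1]1`. The two reactions shown share their class: either one, taken from left to right as drawn, is a [2+2] cycloaddition of a ketene with a carbonyl compound to a beta-lactone.

The aldehyde partner is common to both reactions: a two-carbon aldehyde whose carbonyl carbon C6 is double-bonded to O1 and whose other carbon carries the oxygen of a trimethylsilyl ether. The bond changes are common to both as well. On the left-hand side of each reaction stand two separate molecules, that aldehyde and a halogenated ketene, in which C3 is double-bonded to C9 and C9 is double-bonded to its own oxygen. On the right-hand side stands one molecule, with a four-membered ring of O1, C6, C3 and C9; C9 is now the carbonyl carbon of the lactone. The right-hand side has two bonds that the left-hand side lacks: C3-C6 forms and C9-O1 forms. C3-C9 drops to a single bond, and C6-O1 drops to a single bond. The one changed group is the halogen: a fluorine atom in the fluoro member, a bromine atom in the bromo member. It sits directly on C3, one of the atoms whose bonds change: on the left-hand side C3 is the ketene carbon bearing it, on the right-hand side a ring carbon bearing it.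

Both reaction energies are defined alike: the difference between the separate, relaxed molecules of the two sides, with the left-hand side subtracted; which member has the lower, that is the more negative, reaction energy is said only for differences above 1.0 kcal/mol; the same structures, optimised at B3LYP-D3(BJ)/def2-SVP, are used for both kinds of energy, and the harmonic frequencies come from that level; the reaction energies compared come from the single level B3LYP-D3(BJ)/def2-SVP, for the gas phase; in the zero-point-corrected energy each molecule's electronic energy is raised by the zero-point energy of its harmonic vibrations. In electronic energy the reaction energy of the fluoro member is -47.1 kcal/mol and that of the bromo member -39.3 kcal/mol; the two differ by 7.8 kcal/mol, with the fluoro member the lower. For the reaction energy in the zero-point-corrected energy the calculation returns -41.9 kcal/mol for the fluoro member and -34.3 kcal/mol for the bromo member; the fluoro member's reaction energy is the lower of the two, by 7.6 kcal/mol. The difference, the bromo member's reaction energy less the fluoro member's, is itself a reaction energy: that of a formal exchange, the bromo member's reaction run forwards and the fluoro member's run backwards. On going from electronic energy to the zero-point-corrected energy the reaction energy of the fluoro member shifts by +5.2 kcal/mol, the one of the bromo member by +5.0 kcal/mol; with its sign, the difference is +7.8 kcal/mol before and +7.6 kcal/mol after the change, 0.2 kcal/mol apart. For 461 pairs from 357 reactions of the class, the median shift of a reaction energy is 4.8 kcal/mol in size, the median change of a difference 0.2 kcal/mol; eight in ten differences change by 0.4 kcal/mol or less; for the 393 pairs that can be ranked in electronic energy, the ranking in the zero-point-corrected energy is the same in 388, reversed in none and too close to call in 5; that count includes this pair. Given a further pair from this class, the difference in the zero-point-corrected energy can be put equal to the one in electronic energy, a rule that is off by 0.4 kcal/mol or less eight times out of ten; of the 393 ranked pairs the ranking survives in 388; the 0.2 kcal/mol of a difference compares with 4.8 kcal/mol for a reaction energy on its own: at least double; the 0.4 kcal/mol reflects how the differences scatter, not how accurate the harmonic treatment is. This pair: a change of 0.2 kcal/mol in the difference, within the 0.4 kcal/mol that covers eight pairs in ten; the fluoro member stays the lower member, in electronic energy and in the zero-point-corrected energy.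

How often such an estimate holds was counted on some computed cases of the class; for further cases it may hold less often.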